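The cyanomethyl member is `N#CC[C:8]1=[C:3](C(F)(F)F)[CH2:9][O:7][C:4](=O)[CH2:1]1>>N#CC[C:8]([C:3](C(F)(F)F)=[CH2:9])=[CH2:1].O=[C:4]=[O:7]`, and the 2-methoxyphenyl member is `COc1ccccc1[C:8]1=[C:3](C(F)(F)F)[CH2:9][O:7][C:4](=O)[CH2:1]1>>COc1ccccc1[C:8]([C:3](C(F)(F)F)=[CH2:9])=[CH2:1].O=[C:4]=[O:7]`. As drawn, from left to right, either reaction is a retro-hetero-Diels-Alder loss of carbon dioxide from a 3,6-dihydro-2-pyranone to a diene.

Both reactions start from the same ring, and each reacting atom carries the same label in the two. The reactant is a six-membered cyclic ester with one carbon-carbon double bond in the ring. Around the ring run C1, C4, O7, C9, C3 and C8: C4 is the carbonyl carbon of the ester, O7 is its ring oxygen, and C1 and C9 are methylene carbons. C8 and C3 share the ring double bond, and C3 bears a trifluoromethyl group. Two ring bonds break in the same step, C1-C4 and C9-O7, and no bond forms between atoms that were apart. C1-C8 rises to a double bond. C3-C9 rises to a double bond. C8-C3 drops to a single bond. O7-C4 rises to a double bond. The one group that is changed stands on C8. In the cyanomethyl member it is a methylene carbon bearing a cyano group; in the 2-methoxyphenyl member it is a benzene ring joined through one ring carbon, with a methoxy group on the neighbouring ring carbon. C8 lies in neither breaking bond; it is bonded directly to C1, which loses its bond to C4. The products are carbon dioxide, built from C4, O7 and the carbonyl oxygen, and an open-chain diene with methylene ends C1 and C9, the changed group on C8 and the trifluoromethyl group on C3.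

A barrier means, for both members, the height above the reactant at its lowest located minimum; which barrier is the lower is said only for gaps over 1.0 kcal/mol; one set of geometries, from B3LYP-D3(BJ)/def2-SVP, serves both kinds of energy, and the harmonic frequencies come from there too; the barriers are given at B3LYP-D3(BJ)/def2-SVP, in the gas phase, all of them; a free energy here means 298.15 K and an ideal gas at 1 atm for every molecule. The cyanomethyl member comes to a barrier of 40.3 kcal/mol in electronic energy, the 2-methoxyphenyl member to one of 38.2 kcal/mol; the 2-methoxyphenyl member's is the lower by 2.1 kcal/mol. For the cyanomethyl member the barrier in free energy is 38.7 kcal/mol, for the 2-methoxyphenyl member it is 35.9 kcal/mol; the gap is 2.8 kcal/mol, and the lower barrier is the 2-methoxyphenyl member's. From electronic energy to free energy the cyanomethyl member's barrier moves by -1.6 kcal/mol and the 2-methoxyphenyl member's by -2.3 kcal/mol: the gap (the 2-methoxyphenyl member's barrier less the cyanomethyl member's) goes from -2.1 kcal/mol to -2.8 kcal/mol and so moves by 0.7 kcal/mol. Across 387 counted pairs of 306 reactions in this class, by size, the median move is 2.1 kcal/mol for a barrier and 0.5 kcal/mol for a gap, and eight gaps of ten move by 1.1 kcal/mol or less; of the 267 pairs whose gap is called in electronic energy, the order in free energy is the same in 242, the reverse in 1 and too close to call in 24; this pair is one of those counted. With a further pair of the class in view, the gap in free energy is usually found within 1.1 kcal/mol of the gap in electronic energy; a barrier by itself moves by 2.1 kcal/mol in the median, at least twice as far as a gap (0.5 kcal/mol); these numbers are on the change of the kind of energy alone, not on how true the harmonic treatment is. Here the gap moves by 0.7 kcal/mol, which is within the allowance of 1.1 kcal/mol; the order of the two holds, with the 2-methoxyphenyl member the lower in electronic energy as in free energy.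

How often such an estimate holds was counted on some computed cases of the class; for further cases it may hold less often.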